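`C/N=[C:5]1\[O:8][CH2:1][CH2:2]1`

A nitrogen bearing a methyl group sits on C5 by a double bond, and the ring around C5 also holds O8 and the methylene units C1 and C2: `C/N=[C:5]1\[O:8][CH2:1][CH2:2]1>>CN=[C:5]=[CH2:2].[O:8]=[CH2:1]`. The bonds that change in this step: a carbon-carbon bond breaks, a carbon-oxygen bond breaks, a carbon-carbon single bond becomes a double bond and a carbon-oxygen single bond becomes a double bond; the members of its class, steps that start from one molecule, drawn from two public data sets and recomputed here, share this pattern. Of a structure only the changing bonds, and which of them have an atom in common, decide on membership; 9 non-hydrogen atoms is the largest member's size.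

The starting molecule is a single ring of four atoms, with O8 between C5 and C1 and with C2 between C1 and C5. C5 bears no hydrogen: its three neighbours are the nitrogen, O8 and C2, which puts both heteroatoms on this one carbon. C1 and C2 each bear two hydrogens beside their ring bonds, and O8 has its two ring bonds alone. Two ring bonds break in the same step, C2-C1 and C5-O8, and they stand opposite each other in the ring. Each of the other two ring bonds, C5-C2 and C1-O8, rises to a double bond. At the saddle point the reacting atoms C1, C2, C5 and O8 form a ring of four atoms. One molecule gives two: the ketenimine `[CH2:2]=[C:5]=NC`, in which C5 bears double bonds to the nitrogen and to C2 and C2 is a methylene end, and formaldehyde `[CH2:1]=[O:8]`, with O8 double-bonded to C1.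

The two barriers are taken from the minimum at the reactant end of the path; one level serves throughout, B3LYP-D3(BJ)/def2-SVP in the gas phase, for geometries and harmonic frequencies too; in this class one molecule passes through the saddle point. At absolute zero the vibrations still hold energy, the zero-point energy; its change up to the saddle point corrects the electronic barrier. This step has an electronic barrier of 54.8 kcal/mol; with zero-point energy it stands at 51.2 kcal/mol: a correction of -3.6 kcal/mol. Counted over 90 of the class's steps, the correction has a median of -3.1 kcal/mol; the middle four fifths reach from -4.0 kcal/mol to -2.4 kcal/mol; the step told here lies inside that range. Taking 3.1 kcal/mol off the electronic barrier of each of these steps gave the one with zero-point energy to within 0.9 kcal/mol in at least four cases in five: the margin to keep. What the median correction gives here, 51.7 kcal/mol, misses the computed 51.2 kcal/mol by 0.5 kcal/mol: inside the margin.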